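How high is the barrier for this step at cobalt? We put the cobalt hydride alkene complex and its alkyl product on the board: `[CoH:4]<-1(<-[P:1](C)(C)C)(<-[CH:5](CNc2[nH]nc(c2C(Nc2ccc(OCC)cc2)=O)N)=[CH2:6]1)(<-[C-:3]#[O+])<-[C-]#[O+]>>[Co:4]([C@@H:5]([CH3:6])CNc1[nH]nc(N)c1C(Nc1ccc(cc1)OCC)=O)(<-[P:1](C)(C)C)(<-[C-:3]#[O+])<-[C-]#[O+]`. C5 carries a side chain that ends in a pyrazole ring bearing an amino group and an ethoxyphenyl amide, and C6 is a terminal methylene. What happens here is a hydride shift from cobalt to the end carbon of a bound alkene. C6-H4 forms, and Co4-H4 and Co4-C6 pass into an agostic contact. The neural network potential OrbMol v2 supplied energies and coordinates; OrbMol v2 aims to copy ωB97M-V/def2-TZVPD, and a small network taught at that level on like steps corrected both geometries and energies. The ligands of Co4 at the start include trimethylphosphine and two carbon monoxide ligands, and at the start the alkene is already lined up with the bond from Co4 to H4. At the start P1 stands opposite H4 on Co4, and at the end it still stands opposite H4. All three points were computed as singlets, and one arrangement of the ligands was computed.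

The forecaster was given the drawing, the kind of step, the method and a note on the starting form, and no number. The forecaster reasoned that the strongly donating phosphine weakened the Co4-H4 bond and made the hydrogen more hydridic, while the carbon monoxide ligands withdrew charge from the metal and made the alkene more electrophilic. It judged that the step needed little reorganisation and expected a moderate barrier, helped by the spherical orbital of hydrogen, which can bond to both partners at once. It reasoned that a secondary alkyl beside the phosphine and the carbonyls added some steric strain. It expected an electron-deficient alkyl as the product, partly repaid by an agostic contact from the new methyl group or from a donor in the side chain. It judged the step mildly downhill, with a carbon-hydrogen bond and a cobalt-carbon bond taking the place of the alkene's pi bond and the cobalt-hydrogen bond. It expected an early saddle point that resembled a hydride still held by cobalt, with Co4-H4 stretched only a little and C6-H4 still long.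

The zero is the starting form, with gas-phase electronic energy. Our answer to the opening question is an activation barrier of 1.4 kcal/mol, with 4.2 kcal/mol for the reverse step. The path was followed from a single starting conformer. The guess for the barrier, 10.0 kcal/mol, turned out 8.6 kcal/mol too high. The step ends 2.8 kcal/mol below its start, and the forecast of -3.0 kcal/mol for the end minus the start ended up 0.2 kcal/mol too low. In one direction, forward or back, the barrier lies near the method's error, and zero-point energy is not part of the electronic energies, and a hydrogen moves in this step.

Now we follow the hydrogen across the board. C6-H4 is 1.65 Å at the transition state and 1.21 Å after the step, and for C6-H4 in the transition state the forecast stood at 1.70 Å, 0.05 Å too long. At the saddle point Co4-H4 comes to 1.49 Å; it is 1.47 Å before the step and 1.65 Å after the step, and the guess for Co4-H4 in the transition state, 1.53 Å, was 0.04 Å too long. Before the step Co4-C6 is 2.19 Å, at the transition state 2.12 Å, after the step 2.13 Å, and at the end H4 and C6 are held by Co4 in an agostic contact, which the drawing does not show. We turn next to the alkene carbons and the remaining ligands. C5-C6 reads 1.40 Å at the saddle point, against 1.36 Å before the step and 1.48 Å after the step, and Co4-C5 is 2.10 Å in the transition structure and 1.98 Å after the step. Before the step Co4-P1 is 2.19 Å, at the transition state 2.17 Å, after the step 2.13 Å, and Co4-C3 is 1.78 Å in the transition structure, against 1.76 Å before the step and 1.82 Å after the step. At the transition state the angle C5-Co4-H4 comes to 89°. The remaining steps of the cycle were left out. No other reactive group of the molecule was examined. Which carbon ends on cobalt was set by the drawing and not found by the calculation.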